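Which bonds have to be made in `Cl/[CH:8]=[CH:5]/[CH:1]=[CH:4]/CCCC[CH:3]=[CH2:6]>>Cl[C@H:8]1[CH2:6][C@H:3]2CCCC[C@H:4]2[CH:1]=[CH:5]1`? C4-C3 and C8-C6 are the new bonds, and no bond breaks outright. Along the way C4-C1 drops to a single bond, C5-C8 drops to a single bond, C3-C6 drops to a single bond, and C1-C5 rises to a double bond. As drawn, from left to right, this step is an intramolecular Diels-Alder reaction. In the product, one six-membered ring holds C3, C4 and the four methylene groups of the chain; a second six-membered ring holds C8, C6, C3, C4, C1 and C5, and the chlorine stays on C8.

What has to be known about the saddle point? Its shape, to begin with: the calculation finds the ring fusion there cis. That saddle point and the minima on both sides were optimised at B3LYP-D3(BJ)/def2-SVP in gas phase. How high is the barrier, how far apart do the two ends of the step lie, and how much of each number belongs to the level? Unless something else is named, barriers are counted from the reactant at its lowest located minimum and given in electronic energy, in the gas phase, at B3LYP-D3(BJ)/def2-SVP. Reaching the saddle point takes a barrier that comes to 19.4 kcal/mol in electronic energy above the reactant at its lowest located minimum at B3LYP-D3(BJ)/def2-SVP in the gas phase. The step as a whole carries a reaction energy that comes to -42.4 kcal/mol in electronic energy between the reactant and the product, each at its lowest located minimum at B3LYP-D3(BJ)/def2-SVP in the gas phase.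

What do these geometries give when only the level changes? Start with a single point at B3LYP/6-31G(d). Here the saddle point stands at a barrier that comes to 28.6 kcal/mol in electronic energy above the reactant at its lowest located minimum at B3LYP/6-31G(d)//B3LYP-D3(BJ)/def2-SVP in the gas phase. The two ends of the step come out with a reaction energy that comes to -33.5 kcal/mol in electronic energy between the reactant and the product, each at its lowest located minimum at B3LYP/6-31G(d)//B3LYP-D3(BJ)/def2-SVP in the gas phase. How large is the shift? In electronic energy in the gas phase, the change from B3LYP-D3(BJ)/def2-SVP to B3LYP/6-31G(d)//B3LYP-D3(BJ)/def2-SVP raises the barrier, counted from the reactant at its lowest located minimum, by 9.2 kcal/mol.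

And M06-2X/6-31G(d)? This single point brings a barrier that comes to 21.6 kcal/mol in electronic energy above the reactant at its lowest located minimum at M06-2X/6-31G(d)//B3LYP-D3(BJ)/def2-SVP in the gas phase. For the two ends it has a reaction energy that comes to -47.2 kcal/mol in electronic energy between the reactant and the product, each at its lowest located minimum at M06-2X/6-31G(d)//B3LYP-D3(BJ)/def2-SVP in the gas phase. The shift needs its own sentence too: in electronic energy in the gas phase, the change from B3LYP-D3(BJ)/def2-SVP to M06-2X/6-31G(d)//B3LYP-D3(BJ)/def2-SVP raises the barrier, counted from the reactant at its lowest located minimum, by 2.2 kcal/mol.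

Two levels remain to be checked, ωB97X-D/6-311+G(d,p) and then ωB97X-D/def2-TZVP. The saddle point at the former has a barrier that comes to 24.9 kcal/mol in electronic energy above the reactant at its lowest located minimum at ωB97X-D/6-311+G(d,p)//B3LYP-D3(BJ)/def2-SVP in the gas phase. Its count for the two ends is a reaction energy that comes to -44.8 kcal/mol in electronic energy between the reactant and the product, each at its lowest located minimum at ωB97X-D/6-311+G(d,p)//B3LYP-D3(BJ)/def2-SVP in the gas phase. As for the shift, in electronic energy in the gas phase, the change from B3LYP-D3(BJ)/def2-SVP to ωB97X-D/6-311+G(d,p)//B3LYP-D3(BJ)/def2-SVP raises the barrier, counted from the reactant at its lowest located minimum, by 5.5 kcal/mol. The last single point yields a barrier that comes to 26.5 kcal/mol in electronic energy above the reactant at its lowest located minimum at ωB97X-D/def2-TZVP//B3LYP-D3(BJ)/def2-SVP in the gas phase. The ends of the step stand at a reaction energy that comes to -42.0 kcal/mol in electronic energy between the reactant and the product, each at its lowest located minimum at ωB97X-D/def2-TZVP//B3LYP-D3(BJ)/def2-SVP in the gas phase. One shift is still open: in electronic energy in the gas phase, the change from B3LYP-D3(BJ)/def2-SVP to ωB97X-D/def2-TZVP//B3LYP-D3(BJ)/def2-SVP raises the barrier, counted from the reactant at its lowest located minimum, by 7.1 kcal/mol.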